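`CC(=O)[C:4]#[N+:8][O-:2].C[C:1]#[C:5]c1ccccn1`

Which molecules stand on the two sides of this step, and which bonds between labelled atoms are new or gone?

On the left, an acetyl group sits on C4 of the nitrile oxide `CC(=O)[C:4]#[N+:8][O-:2]`, and the alkyne `C[C:1]#[C:5]c1ccccn1` carries a methyl group on C1 and, on C5, a pyridine ring attached through the ring carbon next to its nitrogen; on the right stands `CC(=O)[c:4]1[n:8][o:2][c:1](C)[c:5]1-c1ccccn1`.

The step drawn here, read from left to right, is a 1,3-dipolar cycloaddition of a nitrile oxide to an alkyne.

In the nitrile oxide, C4, N8 and O2 form an open chain, with a triple bond C4-N8 and a single bond N8-O2; N8 bears a formal positive charge and O2 a formal negative one. The carbonyl carbon of the acetyl group is bonded directly to C4. In the alkyne, C5-C1 is a triple bond, and neither of its carbons bears a hydrogen.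

The right side is one neutral molecule, an isoxazole, whose five-membered ring holds C4, N8, O2, C1 and C5, with the oxygen and the nitrogen adjacent. Two bonds form. C4-C5 forms between the acetyl-bearing carbon and the pyridine-bearing carbon, and O2-C1 forms between the oxygen and the methyl-bearing carbon. No pair of labelled atoms ends up apart: C4-N8 and C5-C1, triple on the left, are ring bonds on the right, and N8-O2 is a ring bond as well.

Reaction energies are differences between the separate, relaxed molecules of the two sides; the energies are electronic, in the gas phase; both levels are run on one set of geometries, from B3LYP-D3(BJ)/def2-SVP. The reaction energy of this step is -83.4 kcal/mol at M06-2X/def2-TZVP, -88.1 kcal/mol at ωB97M-V/def2-TZVP; that is a shift of -4.7 kcal/mol. Over 231 counted steps of this class, the same change of level shifts the reaction energy by -4.8 kcal/mol in the median, by -5.4 kcal/mol to -3.9 kcal/mol in eight of ten; among those counted, this step lies inside that span. Given a further step of the class, the reaction energy at ωB97M-V/def2-TZVP is estimated as the one at M06-2X/def2-TZVP less 4.8 kcal/mol, allowing 0.9 kcal/mol (how far that span reaches from its median); that margin is on the change of level alone. Worked on this step, -83.4 kcal/mol less 4.8 kcal/mol makes -88.2 kcal/mol, against -88.1 kcal/mol at ωB97M-V/def2-TZVP; the two values lie 0.1 kcal/mol apart, inside the margin.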